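In `C[C@@H]1[C@@H](S(C)(=O)=O)[C@@:9]2(C)[N:7]=[N:1][C@@H:6]1[N:4]=[N:3]2>>C[C@@H]1[C@@H](S(C)(=O)=O)[C:9](C)=[N:7][N:1]=[CH:6]1.[N:4]#[N:3]`, the bridgehead C9 carries a methyl group and its carbon neighbour carries the methylsulfonyl group; the other bridgehead, C6, carries one hydrogen and its carbon neighbour carries a methyl group. The step drawn here, read from left to right, is a retro-Diels-Alder loss of dinitrogen from the bicyclic adduct of an azine and an alkene. The reactant `C[C@H]1[C@H:6]2[N:4]=[N:3][C@:9](C)([N:7]=[N:1]2)[C@@H]1S(C)(=O)=O` is a bicycle in which three two-atom bridges join C9 and C6: the azo unit N1-N7, the azo unit N3-N4, and the two carbons that bear the substituents just named. Two bonds break, C9-N3 and N4-C6, and the bridge N3-N4 departs as dinitrogen, `[N:4]#[N:3]`, with N3-N4 rising to a triple bond. In the six-membered ring that remains, `C[C:9]1=[N:7][N:1]=[CH:6][C@H](C)[C@H]1S(C)(=O)=O`, C9-N7 rises to a double bond, C6-N1 rises to a double bond, and N1-N7 drops to a single bond. A newly conjugated chain of two carbons and two nitrogens now forms part of this ring, with the methyl group at its C9 end and the hydrogen at its C6 end. Counted from the reactant at its lowest located minimum: electronic energies, gas phase, geometries from B3LYP-D3(BJ)/def2-SVP throughout. At B3LYP-D3(BJ)/def2-SVP this step's barrier is 8.2 kcal/mol, at B3LYP-D3(BJ)/def2-TZVP 7.2 kcal/mol: a move by -1.0 kcal/mol. The class's own record, 376 steps computed alike: a median move of -1.3 kcal/mol, eight of ten from -1.5 kcal/mol to -1.1 kcal/mol: this step lies over the upper end of that span. To estimate the barrier at B3LYP-D3(BJ)/def2-TZVP of a next step computed alike, take its barrier at B3LYP-D3(BJ)/def2-SVP, add the median of the class and keep 0.2 kcal/mol as allowance; eight of ten or more of the counted steps lay inside. This step's own barriers, 8.2 kcal/mol at B3LYP-D3(BJ)/def2-SVP and 7.2 kcal/mol at B3LYP-D3(BJ)/def2-TZVP, differ by 1.0 kcal/mol; adding the median gives 6.9 kcal/mol and leaves 0.3 kcal/mol: outside the allowance. This step is one of the 376 steps counted.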